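`CC1(C)OCO[C:2]1=[O:5].[H][H]>>CC1(C)OCO[CH:2]1[OH:5]` is the first reaction, and `O[C:8](O)=[O:10].C=[CH:4][NH2:12]>>C=[CH:4][O:10][C:8](O)(O)[NH2:12]` is the second reaction. Which barrier is the higher, that of dihydrogen adding across the carbonyl group of the dimethyl-substituted ring or that of carbonic acid adding across the carbon-nitrogen bond of vinylamine, and does the order between the two stay the same from electronic energy to free energy?

The first reaction begins with a ring of five atoms, `CC1(C)OCO[C:2]1=[O:5]`. Read around from the carbon that bears two methyl groups, the ring runs through an oxygen atom, a methylene group, a second oxygen atom and the carbonyl carbon C2, which closes back onto the dimethyl-bearing carbon. C2 therefore stands between a ring oxygen and the dimethyl-bearing carbon, and it carries O5 through a double bond, which makes the carbonyl group part of a cyclic ester. Dihydrogen, `[H][H]`, consists of Ha and Hb, joined to each other and to nothing else. Ha-Hb breaks. C2-Hb forms and O5-Ha forms, and C2-O5 drops to a single bond. At the transition state the reacting atoms C2, O5, Ha and Hb form a ring of four atoms. The product is `CC1(C)OCO[CH:2]1[OH:5]`, in which C2 holds Hb and a hydroxyl group built from O5 and Ha, beside its two ring neighbours. The five-membered ring, the two methyl groups and the methylene group stand unchanged in the drawing. What is new at the end is a hydroxyl group and a carbon-hydrogen bond on the same carbon, in the place of the carbonyl group.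

The second reaction begins with carbonic acid, `O[C:8](O)=[O:10]`, whose central carbon C8 bears two hydroxyl groups and is doubly bonded to O10. Vinylamine, `C=[CH:4][NH2:12]`, has its amino nitrogen N12 on C4, and C4 is doubly bonded to a methylene end. N12-C4 breaks. C8-N12 forms and O10-C4 forms, and C8-O10 drops to a single bond. The reacting atoms C8, O10, C4 and N12 form a ring of four atoms at the transition state. In the product, `C=[CH:4][O:10][C:8](O)(O)[NH2:12]`, C8 carries four single bonds: to the two hydroxyl groups, to the amino group through N12, and to O10. O10 now links C8 to the vinyl group through C4. The amino group has thus moved from C4 to C8, and the vinyl group has moved from N12 to O10. The two hydroxyl groups and the carbon-carbon double bond stand unchanged, and what is new at the end is a carbon bearing three oxygen atoms and one nitrogen atom.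

The two drawings share an outline. A carbon-oxygen double bond gives way to a single bond, and a bond elsewhere is broken, its two end atoms attaching to the carbon and the oxygen of that former double bond. They part at the atoms that arrive: hydrogen reaches both ends of the carbonyl group in the first reaction, whereas nitrogen reaches the carbon and carbon reaches the oxygen in the second. The carbonyl carbon also has different neighbours, one oxygen and one carbon in the ring of the first reaction, two hydroxyl oxygens in the open structure of the second. Ha and Hb lie at the ends of all three bonds that form or break in the first reaction. In the second reaction the bonds that form or break run between carbon, nitrogen and oxygen atoms. Across the two drawings, one or more of the bonds that form or break in the first reaction end at a hydrogen atom, in the second reaction none does; both start from two molecules and end as one; the two are paired because their electronic barriers lie within 5.0 kcal/mol, their heavy atoms within three, they share no molecule and are not of one class.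

The level is ωB97M-V/def2-TZVP on geometries from B3LYP-D3(BJ)/def2-SVP in the gas phase throughout; each barrier is counted from the separated molecules. Temperature 298.15 K; zero-point and thermal terms from a frequency calculation at B3LYP-D3(BJ)/def2-SVP. The first reaction's barrier in kcal/mol: electronic energy 69.7; with zero-point energy 71.7; enthalpy 69.8; free energy (harmonic, 1 atm) 78.9; free energy (low modes after Grimme, 1 M) 77.0. From electronic energy to free energy, the second reaction's barrier in kcal/mol reads 64.7 (electronic energy), 64.7 (zero-point energy added), 64.0 (enthalpy), 76.4 (free energy, harmonic, 1 atm), 74.8 (free energy, low modes after Grimme, 1 M). From 1 atm to 1 M both free-energy barriers fall by 1.9 kcal/mol at 298.15 K (RT ln 24.46): in each reaction two molecules become one saddle point. What is left of the last step once the standard state is set aside, about -0.1 in the first reaction and about +0.3 kcal/mol in the second, is the low modes' treatment after Grimme.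

The first reaction's barrier is the higher in both: by 5.0 kcal/mol in electronic energy and by 2.2 kcal/mol in free energy (low modes after Grimme, 1 M), a gap narrower by 2.8 kcal/mol. Zero-point energy gives +2.0, the step to enthalpy -1.2, the step to free energy -3.3 and the last step -0.3 kcal/mol to the first reaction's barrier less the second's; a plus raises the first reaction's barrier against the second's. The largest of the four parts is that of the step to free energy; that step leads in 42 of every 100 pairs of this kind (a hydrogen at the changing bonds in one reaction alone; both from two molecules to one) chosen as this one is, computed alike, in which one step leads at all; what the step to free energy gives, zero-point energy takes back in part. Going from enthalpy to free energy (harmonic, 1 atm) moves the second reaction's barrier by +12.4 and the first reaction's by +9.1 kcal/mol: the second reaction's step is the higher by 3.3 kcal/mol. The first reaction: translation +8.4, rotation +0.9, vibrations -0.2 kcal/mol: together the step of +9.1 kcal/mol from enthalpy to free energy (harmonic, 1 atm). The second reaction: translation +10.6, rotation +5.0, vibrations -3.2 kcal/mol: together the step of +12.4 kcal/mol from enthalpy to free energy (harmonic, 1 atm). The gap between the two steps comes from the motion of whole molecules (translation and rotation), 6.3 kcal/mol; 3.0 kcal/mol of it is taken back by the vibrations; the larger of the two differences comes from the motion of whole molecules in 82 of 100 pairs of this kind in which this step leads. In 67 of 100 pairs of this kind the zero-point step is the lower where a hydrogen is among the atoms whose bonds form or break; in this pair it is the other way round; here every pair of the kind is counted, whichever step leads, and only the two zero-point steps are compared.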